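In `C=[C:4](N)[C:8]([OH:9])=[C:7](C)C>>[H]/[O+:9]=[C-:8]/[C:7](C)(C)[C:4](=C)N`, C4 carries an amino group and a methylene end, C8 next to it carries the hydroxyl oxygen O9, and C7 carries two methyl groups. In this step, as in every member of its class, a carbon-carbon bond forms, a carbon-carbon bond breaks, a carbon-oxygen single bond becomes a double bond and a carbon-carbon double bond becomes a single bond; the members are steps that start from one molecule, all from a public data set and recomputed here. The sorting looks at the changing bonds and at which of them share an atom, at nothing beyond in the molecule; the members hold up to 10 non-hydrogen atoms. The reactant is an open-chain diene and an enol: one carbon-carbon double bond runs from C4 to its methylene end, the other runs from C8 to C7, and the single bond C8-C4 joins the two. The nitrogen on C4 bears two hydrogens and O9 bears one, while C4, C7 and C8 bear none. The step shifts one unit, made of C4 with its amino group and its methylene end, from C8 to the neighbouring C7: C4-C7 forms and C8-C4 breaks. At the saddle point C4, C7 and C8 make up a three-membered ring, with O9 outside it. C8-O9 rises to a double bond and C8-C7 drops to a single bond. In the product C7 has four carbon neighbours: its two methyl groups, C4 and C8. C8 now has two bonded neighbours, O9 and C7, and a formal negative charge, and O9 has a formal positive charge. Barriers from the minimum at the reactant end of the path, in electronic energy, in the gas phase, on geometries optimised at B3LYP-D3(BJ)/def2-SVP. From M06-2X/def2-TZVP to ωB97M-V/def2-TZVP this step's barrier goes from 71.3 kcal/mol to 70.7 kcal/mol: by -0.6 kcal/mol. Eight of ten of the 73 steps of its class computed alike show a move between -1.7 kcal/mol and 0.0 kcal/mol, with a median of -1.0 kcal/mol: this step lies inside that span. Take the barrier at M06-2X/def2-TZVP of a next step computed alike and add the median of its class; the barrier at ωB97M-V/def2-TZVP should lie within 1.0 kcal/mol of that: the sum lay that near in eight of ten or more of the steps counted. With nothing added this step's barriers at M06-2X/def2-TZVP and at ωB97M-V/def2-TZVP lie 0.6 kcal/mol apart; the class's median added gives a sum of 70.3 kcal/mol, 0.4 kcal/mol away: within the allowance. The 73 steps counted include this step.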